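`Cl[C:6]#[N+:8][O-:3].COC[CH:4]=[CH2:2]`

Each of the five nitrile oxides carries its varying group on C6, the carbon end of the dipole, while N8 sits in the middle with its formal positive charge and O3 at the other end with its formal negative charge. The partner is always `[CH2:2]=[CH:4]COC`, in which C2 is a bare methylene end and C4 bears the methylene group of the ether. A single example shows the common change: `Cl[C:6]#[N+:8][O-:3].COC[CH:4]=[CH2:2]>>COC[C@H:4]1[O:3][N:8]=[C:6](Cl)[CH2:2]1`. C6-C2 forms and O3-C4 forms, and the reacting atoms make a ring of five atoms at the transition state. C2-C4 drops to a single bond, and C6-N8, drawn triple in the dipole, is drawn double in the product.

Only the atom or group on C6 differs, directly beside a forming bond. In `[O-:3][N+:8]#[C:6]Cl` chlorine is bonded to C6 itself, and the chloro member is the only one that has no carbon there. The other four attach through carbon. In `[O-][N+]#CC(F)(F)F` that carbon carries three fluorine atoms, and in `C=CC#[N+][O-]` it is part of a double bond. In `CC(C)C#[N+][O-]` it carries two methyl groups, and in `[O-][N+]#CC1CC1` it belongs to a three-membered ring.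

The forecaster reasoned that the filled orbital of the alkene would feed the empty orbital of the dipole, and that groups pulling density off C6 should bring the barrier down. The trifluoromethyl group should pull hardest and give the lowest barrier. The forecaster argued that the lone pairs of chlorine would feed some density back, which should place the chloro member second. The vinyl member should fall between these two and the alkyl groups. The cyclopropyl member was thought to come next because its substituents would be tied back in the small ring. The forecaster thought that the isopropyl member should stand highest because its two methyl groups would sit beside the forming bond and release density most strongly.

For the energies that follow, unless something else is named, an energy here is an electronic energy at ωB97M-V/def2-TZVP on geometries from B3LYP-D3(BJ)/def2-SVP in the gas phase, and a barrier is counted from the separated molecules. On the sequence of barriers, the blind forecast that the barriers would rise in the order the trifluoromethyl member, the chloro member, the vinyl member, the cyclopropyl member and the isopropyl member does not hold: in rising order of the barrier in electronic energy above the separated molecules at ωB97M-V/def2-TZVP//B3LYP-D3(BJ)/def2-SVP in the gas phase: the chloro member, 9.0 kcal/mol; the trifluoromethyl member, 10.7 kcal/mol; the cyclopropyl member, 12.4 kcal/mol, and the isopropyl member, 12.7 kcal/mol, and the vinyl member, 13.0 kcal/mol, about the same. The calculation gives a range of 4.0 kcal/mol between the lowest and the highest value of the barrier in electronic energy above the separated molecules at ωB97M-V/def2-TZVP//B3LYP-D3(BJ)/def2-SVP in the gas phase in the series.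

Now the reaction energies. In rising order of the reaction energy in electronic energy between the separate, relaxed molecules of the two sides at ωB97M-V/def2-TZVP//B3LYP-D3(BJ)/def2-SVP in the gas phase: the chloro member, -63.7 kcal/mol; the trifluoromethyl member, -58.0 kcal/mol; the vinyl member, -53.3 kcal/mol; the isopropyl member, -51.7 kcal/mol, and the cyclopropyl member, -51.0 kcal/mol, about the same. Does the reaction energy go along with the barrier here? Among the five members, in every pair that differs in both, the lower barrier in electronic energy above the separated molecules at ωB97M-V/def2-TZVP//B3LYP-D3(BJ)/def2-SVP in the gas phase goes with the lower reaction energy between the separate, relaxed molecules of the two sides.

Next come the distances at the transition state. In the optimised structures, in rising order of the length of O3-C4 at the transition state: the cyclopropyl member, 2.35 Å, and the isopropyl member, 2.35 Å, about the same; the vinyl member, 2.41 Å; the trifluoromethyl member, 2.48 Å, and the chloro member, 2.50 Å, about the same. Does the O3-C4 distance at the transition state go along with the barrier? Among the five members, in every pair that differs in both, the lower barrier in electronic energy above the separated molecules at ωB97M-V/def2-TZVP//B3LYP-D3(BJ)/def2-SVP in the gas phase goes with the longer O3-C4 distance at the transition state; in one further pair the barrier differs though that distance does not.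

The other forming bond appears as C6-C2 at 2.25 Å at the transition state of the chloro member, C6-C2 at 2.22 Å at the transition state of the trifluoromethyl member and C6-C2 at 2.21 Å at the transition state of the cyclopropyl member. The remaining two structures have C6-C2 at 2.20 Å at the transition state of the isopropyl member and C6-C2 at 2.18 Å at the transition state of the vinyl member. And the C6-C2 distance? Among the five members, in every pair that differs in both, the lower barrier in electronic energy above the separated molecules at ωB97M-V/def2-TZVP//B3LYP-D3(BJ)/def2-SVP in the gas phase goes with the longer C6-C2 distance at the transition state; in three further pairs the barrier differs though that distance does not.

Bond orders come next. The bond orders are of Wiberg's kind, in the IAO basis, at B3LYP-D3(BJ)/def2-SVP. The transition state is early in all five members. The two forming bonds have made 22% of their change in bond order on average at the transition state of the chloro member, and the two forming bonds have made 26% of their change in bond order on average at the transition state of the vinyl member.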